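The question is how high the barriers are on the two ways in which the azide `C=CN=[N+]=[N-]` can add across the alkyne `CC#CCOC(C)=O`.

Begin with the atoms that react. In `C=C[N:5]=[N+:6]=[N-:3]` the chain of three nitrogens has N5 at one end, and N5 carries the vinyl group. N6 stands in the middle with the formal positive charge, and N3 at the other end carries the formal negative charge and no substituent. In `CC(=O)OC[C:7]#[C:8]C` the triple bond joins C7 and C8. C7 carries the methylene group with the ester attached, which makes an acetoxymethyl group, and C8 carries a methyl group.

Each end of the nitrogen chain must bond to one end of the triple bond, and this can happen in two ways. Path 2 is drawn as `C=C[N:5]=[N+:6]=[N-:3].CC(=O)OC[C:7]#[C:8]C>>C=C[n:5]1[n:6][n:3][c:8](C)[c:7]1COC(C)=O`: N5-C7 and N3-C8 form, and the acetoxymethyl group comes to stand beside the vinyl-bearing nitrogen in `C=Cn1nnc(C)c1COC(C)=O`. Path 1 is drawn as `C=C[N:5]=[N+:6]=[N-:3].CC(=O)OC[C:7]#[C:8]C>>C=C[n:5]1[n:6][n:3][c:7](COC(C)=O)[c:8]1C`: N5-C8 and N3-C7 form, and the methyl group takes that place in `C=Cn1nnc(COC(C)=O)c1C`. Either product holds a five-membered ring of three nitrogens and two carbons.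

From the structures alone, the forecaster reasoned that both alkyne substituents were saturated and that the alkyne was nearly symmetric electronically. Any preference should come from small differences. The forecaster argued that the groups on N5 and on the adjacent alkyne carbon would approach each other in the transition state. Placing the larger acetoxymethyl group beside the vinyl group should cost more than placing the methyl group there. The forecaster judged that a weak inductive effect through the methylene would favour path 2, but it judged that effect to be the minor one. The forecaster expected that path 1 would have the lower barrier.

Here the level is ωB97M-V/def2-TZVP//B3LYP-D3(BJ)/def2-SVP in the gas phase, energies are told in electronic energy and a barrier is measured from the separated molecules, save where something else is named. The blind forecast that path 1 would have the lower barrier does not hold: the barrier in electronic energy above the separated molecules at ωB97M-V/def2-TZVP//B3LYP-D3(BJ)/def2-SVP in the gas phase on path 1, 19.6 kcal/mol, and that on path 2, 20.5 kcal/mol, are about the same.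

Now to the saddle points, beginning with the lengths of the new bonds. N3-C7 at the transition state of path 1, 2.14 Å, is shorter than N5-C8, 2.25 Å. N3-C8 at the transition state of path 2, 2.12 Å, is shorter than N5-C7, 2.23 Å.

How far have these bonds come? The bond orders are of Wiberg's kind, in the IAO basis, at B3LYP-D3(BJ)/def2-SVP. On this scale, N5-C8 stands at 20% of its change in bond order at the transition state of path 1, and N3-C7 stands at 23% of its change in bond order. For the other orientation, N5-C7 stands at 21% of its change in bond order at the transition state of path 2, and N3-C8 stands at 24% of its change in bond order.

Set side by side, the barrier in electronic energy above the separated molecules at ωB97M-V/def2-TZVP//B3LYP-D3(BJ)/def2-SVP in the gas phase of path 2 and that of path 1 lie 0.9 kcal/mol apart, which counts as about the same. Path 1 and path 2 lie too close to name a winner.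

What remains is to describe each saddle point and then the products. At the transition state of path 1, N3-C7 and N5-C8 are about equally far along. Likewise, at the transition state of path 2, N3-C8 and N5-C7 are about equally far along. Along the reaction coordinate, the transition state is early in both paths.

The two ring products can be compared as well. The reaction energy in electronic energy between the separate, relaxed molecules of the two sides at ωB97M-V/def2-TZVP//B3LYP-D3(BJ)/def2-SVP in the gas phase on path 1, -74.6 kcal/mol, is lower than that on path 2, -73.0 kcal/mol.

A second pair of barriers comes from the level of the geometries: the barrier in electronic energy above the separated molecules at B3LYP-D3(BJ)/def2-SVP in the gas phase on path 1, 13.5 kcal/mol, and that on path 2, 14.3 kcal/mol, are about the same.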